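`N#CC[N+:3]([B-:5](F)(F)[CH2:1][CH:2]=[CH2:7])=[CH2:4]`

Boron B5 carries two fluorine atoms and an allyl group through C1, and the neighbouring nitrogen N3 carries a cyanomethyl group and a methylene carbon, C4, joined to it by a double bond: `N#CC[N+:3]([B-:5](F)(F)[CH2:1][CH:2]=[CH2:7])=[CH2:4]>>N#CC[N:3]([B:5](F)F)[CH2:4][CH2:7][CH:2]=[CH2:1]`. As drawn, from left to right, this step is a transfer of the allyl group from boron to the imine carbon within the adduct of an allylborane with an imine, over a ring of six, giving an aminoborane. The reactant bears a formal negative charge on B5 and a formal positive charge on N3, and these two atoms are directly bonded. Within the allyl group, C1 is the methylene attached to boron, C2 is a methine, and C7 is the methylene end of the carbon-carbon double bond. C4 and C7 each bear two hydrogen atoms. The bond C7-C4 forms, and C1-B5 breaks. C7-C2 drops to a single bond, C2-C1 rises to a double bond, and N3-C4 drops to a single bond. The product has no formal charges. In it, B5 is three-coordinate, bonded to two fluorine atoms and N3. The chain on N3 runs through C4 and C7 to C2, and C1 is now its free methylene end. Every barrier here is an electronic energy at B3LYP-D3(BJ)/def2-SVP; the structures are the gas-phase ones throughout, and a solvent model is laid on them in single-point calculations; as its zero a barrier has the reactant at its lowest located minimum. In the gas phase this step's barrier is 10.3 kcal/mol; in a conductor-like polarizable continuum model of toluene it is 11.4 kcal/mol; that makes a shift of +1.1 kcal/mol. Taking the 81 counted steps of the class together, the barrier shifts by a median of +1.2 kcal/mol, in eight of ten steps by +0.5 kcal/mol to +1.8 kcal/mol; this step belongs to those counted and lies within that span. When a further step of the class is taken up, add 1.2 kcal/mol to its barrier in the gas phase to estimate the one in the conductor-like model of toluene, in most cases within 0.7 kcal/mol (so far does the span reach from its median); the margin tells how well the one medium's barrier can stand in for the other's, nothing on the continuum model's accuracy; with 0.7 kcal/mol of margin on 1.2 kcal/mol, eight cases of ten share the sign of the shift, while its size runs from +0.5 kcal/mol to +1.8 kcal/mol. Carried out on this step, the rule gives 10.3 kcal/mol plus 1.2 kcal/mol, that is 11.5 kcal/mol; the barrier computed in the conductor-like model of toluene is 11.4 kcal/mol, and that leaves 0.1 kcal/mol, inside the margin; had nothing been added, 1.1 kcal/mol would lie between the two.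

How often such an estimate holds was counted on some computed cases of the class; for further cases it may hold less often.

The path computed for this step runs through the boat saddle point.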